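`C#[C:5][N+:3](C)([O-:9])[C:4](C)=O`

Two bonds carry this step: O9-C5 forms and N3-C5 breaks. The starting structure is `C#[C:5][N+:3](C)([O-:9])[C:4](C)=O`. In it N3 bears a formal positive charge and holds four groups: the ethynyl carbon C5, a methyl group, the oxide oxygen O9 with its formal negative charge, and the acetyl carbon C4. In `C#[C:5][O:9][N:3](C)[C:4](C)=O` the ethynyl carbon C5 sits on O9, and both formal charges are gone.

What route does C5 take from nitrogen to oxygen? O9 and N3 are bonded to each other throughout, and C5 moves from one of these neighbours to the other. At the saddle point the reacting atoms O9, N3 and C5 form a ring of three atoms. The whole reaction reads `C#[C:5][N+:3](C)([O-:9])[C:4](C)=O>>C#[C:5][O:9][N:3](C)[C:4](C)=O`.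

On what footing do the energies stand? The saddle point and the minima on both sides of it were optimised at B3LYP-D3(BJ)/def2-SVP, and every other level is a single point on those geometries. As a convention for what comes next, unless something else is named, an energy here is an electronic energy at B3LYP-D3(BJ)/def2-SVP in the gas phase, and a barrier is counted from the minimum at the reactant end of the path.

How high is the climb at the level that found the geometries? The calculation gives a barrier in electronic energy above the minimum at the reactant end of the path at B3LYP-D3(BJ)/def2-SVP in the gas phase that comes to 16.3 kcal/mol. And where does the path end? For the way from one minimum to the other the calculation gives a -39.4 kcal/mol reaction energy in electronic energy between the minima at the two ends of the path at B3LYP-D3(BJ)/def2-SVP in the gas phase.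

What does the neighbouring level give, the one whose name differs by the dispersion term alone? Here the calculation gives a barrier in electronic energy above the minimum at the reactant end of the path at B3LYP/def2-SVP//B3LYP-D3(BJ)/def2-SVP in the gas phase that comes to 15.9 kcal/mol. As for the shift, set against B3LYP-D3(BJ)/def2-SVP, B3LYP/def2-SVP//B3LYP-D3(BJ)/def2-SVP moves the barrier, counted from the minimum at the reactant end of the path, by 0.3 kcal/mol, which counts as about the same, both in electronic energy in the gas phase. For the reaction energy the same single points yield a -41.3 kcal/mol reaction energy in electronic energy between the minima at the two ends of the path at B3LYP/def2-SVP//B3LYP-D3(BJ)/def2-SVP in the gas phase.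

What remains is the level whose name differs in both parts. For the step from end to end, the calculation gives a -35.4 kcal/mol reaction energy in electronic energy between the minima at the two ends of the path at M06-2X/def2-TZVP//B3LYP-D3(BJ)/def2-SVP in the gas phase. How high is the saddle point there? The single points yield a barrier in electronic energy above the minimum at the reactant end of the path at M06-2X/def2-TZVP//B3LYP-D3(BJ)/def2-SVP in the gas phase that comes to 19.9 kcal/mol. How does that number stand beside the one from the geometry's own level? In the calculation, set against B3LYP-D3(BJ)/def2-SVP, M06-2X/def2-TZVP//B3LYP-D3(BJ)/def2-SVP raises the barrier, counted from the minimum at the reactant end of the path, by 3.7 kcal/mol, both in electronic energy in the gas phase.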